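Which bonds have to be made and broken in `COC(OC)[N+:8]([CH-:9][C:3](OC)=[CH2:6])=[CH2:7]>>COC(OC)[N:8]1[CH:9]=[C:3](OC)[CH2:6][CH2:7]1`? One bond is marked to form, C7-C6, and none is marked to break. That new bond closes a ring of five atoms: N8, C9, C3, C6 and C7. Other bonds of that ring are redrawn as well: N8-C7 drops to a single bond, C3-C6 drops to a single bond, and C9-C3 rises to a double bond. The reactant carries a formal plus charge on N8 and a formal minus charge on C9; the product carries neither. The methoxy group stays on C3 and the dimethoxymethyl group stays on N8. As drawn, from left to right, this step is a 1,5-electrocyclisation of a C-vinyl azomethine ylide.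

What has to be known next is what this closure costs, and how much of that figure belongs to the method. A sceptic begins by asking where the structures come from. The saddle point and the minima on both sides were optimised at B3LYP-D3(BJ)/def2-SVP, and each other level named here is a single point on those geometries. Three questions stand open. How high is the barrier? How far does the number differ from level to level? And what does the whole step give back in energy? One convention has to be fixed before any figure: unless the sentence names something else, read every energy as electronic energy at B3LYP-D3(BJ)/def2-SVP in the gas phase and every barrier as measured from the reactant at its lowest located minimum.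

The shifts come ahead of the values, one level at a time. What does going to M06-2X/def2-TZVP do to the barrier? With B3LYP-D3(BJ)/def2-SVP as the reference, M06-2X/def2-TZVP//B3LYP-D3(BJ)/def2-SVP moves the barrier, counted from the reactant at its lowest located minimum, by no more than 0.1 kcal/mol, in electronic energy in the gas phase: the two values count as about the same. And PBE0-D3(BJ)/def2-SVP, a different functional with the basis set of the geometry's own level? With B3LYP-D3(BJ)/def2-SVP as the reference, PBE0-D3(BJ)/def2-SVP//B3LYP-D3(BJ)/def2-SVP moves the barrier, counted from the reactant at its lowest located minimum, by no more than 0.8 kcal/mol, in electronic energy in the gas phase: the two values count as about the same. What of PBE0-D3(BJ)/def2-TZVP, the same functional on another basis set? With B3LYP-D3(BJ)/def2-SVP as the reference, PBE0-D3(BJ)/def2-TZVP//B3LYP-D3(BJ)/def2-SVP moves the barrier, counted from the reactant at its lowest located minimum, by no more than 0.1 kcal/mol, in electronic energy in the gas phase: the two values count as about the same. Two levels remain, and each faces the same question. What is the shift at ωB97M-V/def2-TZVP? With B3LYP-D3(BJ)/def2-SVP as the reference, ωB97M-V/def2-TZVP//B3LYP-D3(BJ)/def2-SVP gives a barrier, counted from the reactant at its lowest located minimum, that is 1.7 kcal/mol lower, in electronic energy in the gas phase. And at ωB97X-D/6-311+G(d,p)? With B3LYP-D3(BJ)/def2-SVP as the reference, ωB97X-D/6-311+G(d,p)//B3LYP-D3(BJ)/def2-SVP gives a barrier, counted from the reactant at its lowest located minimum, that is 1.1 kcal/mol lower, in electronic energy in the gas phase.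

A shift alone leaves the value unstated, so how high does the barrier stand at each level? With the saddle point and the minima on both sides kept as optimised at B3LYP-D3(BJ)/def2-SVP, the barrier in electronic energy above the reactant at its lowest located minimum in the gas phase comes to 10.1 kcal/mol at B3LYP-D3(BJ)/def2-SVP, 10.0 kcal/mol at M06-2X/def2-TZVP, 9.3 kcal/mol at PBE0-D3(BJ)/def2-SVP, 10.0 kcal/mol at PBE0-D3(BJ)/def2-TZVP, 8.4 kcal/mol at ωB97M-V/def2-TZVP and 9.0 kcal/mol at ωB97X-D/6-311+G(d,p).

The last question concerns the far end of the path, the product with its closed ring. From reactant to product the calculation arrives at a reaction energy that comes to -40.2 kcal/mol in electronic energy between the reactant and the product, each at its lowest located minimum at B3LYP-D3(BJ)/def2-SVP in the gas phase, alongside a reaction energy that comes to -44.2 kcal/mol in electronic energy between the reactant and the product, each at its lowest located minimum at M06-2X/def2-TZVP//B3LYP-D3(BJ)/def2-SVP in the gas phase. Beside these stand a reaction energy that comes to -46.2 kcal/mol in electronic energy between the reactant and the product, each at its lowest located minimum at PBE0-D3(BJ)/def2-SVP//B3LYP-D3(BJ)/def2-SVP in the gas phase and a reaction energy that comes to -44.3 kcal/mol in electronic energy between the reactant and the product, each at its lowest located minimum at PBE0-D3(BJ)/def2-TZVP//B3LYP-D3(BJ)/def2-SVP in the gas phase. The remaining two single points give a reaction energy that comes to -48.1 kcal/mol in electronic energy between the reactant and the product, each at its lowest located minimum at ωB97M-V/def2-TZVP//B3LYP-D3(BJ)/def2-SVP in the gas phase and a reaction energy that comes to -47.6 kcal/mol in electronic energy between the reactant and the product, each at its lowest located minimum at ωB97X-D/6-311+G(d,p)//B3LYP-D3(BJ)/def2-SVP in the gas phase.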